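Question: how high is the barrier for the addition of `O=[N+]([O-])c1ccc([C:5]#[N+:6][O-:2])cc1` to `C[C:7]1=[CH:8]C1`, how long are the two new bonds at the saddle point, and where on the path does that saddle point lie?

The forecaster could see the two drawn reactants, the drawn product, the bonds that change, and the level and medium that were asked for. It could see no energy, no length and no bond order from the calculation. To fix the names, partner A is `O=[N+]([O-])c1ccc([C:5]#[N+:6][O-:2])cc1`, which bears O2, C5 and N6, and partner B is `C[C:7]1=[CH:8]C1`, which bears C7 and C8. The labelled reaction is `O=[N+]([O-])c1ccc([C:5]#[N+:6][O-:2])cc1.C[C:7]1=[CH:8]C1>>C[C@@:7]12C[C@@H:8]1[C:5](c1ccc([N+](=O)[O-])cc1)=[N:6][O:2]2`. As drawn, C5-C8 forms and O2-C7 forms, and a new ring closes onto the small ring of the alkene. C7 bears the methyl group and C8 bears a hydrogen. The nitro group stands on the aryl ring, opposite the carbon that is bonded to C5.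

The forecaster reasoned that the double bond inside the small carbon ring should need only a small change of shape to become ready for bonding. The barrier was therefore expected to be lower than for an ordinary terminal alkene. The forecaster thought that the nitro group would make the dipole more electrophilic, and that this should trim the barrier further. On the lengths, the forecaster argued that the carbon end of the dipole usually reaches further into bonding than the oxygen end. The forecaster assumed that the oxygen would find the methyl-bearing carbon harder to approach. It thought as well that this carbon could carry developing positive character, so that the contact to oxygen should stay the longer of the two. A low barrier on a strongly exothermic path should, in the forecaster's view, put the saddle point early, with both new bonds still long.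

Now the calculation, beginning with the geometry. The optimised saddle point has a ring of five reacting atoms and a single imaginary frequency of 401i cm-1. In it the carbon-carbon contact appears as a C5-C8 distance of 2.29 Å at the transition state. The forecast of 2.20 Å for C5-C8 is 0.09 Å shorter than the calculated value and counts as a hit. The contact to oxygen comes out as an O2-C7 distance of 2.49 Å. For this second length, the forecast of 2.45 Å for O2-C7 is 0.04 Å shorter than the calculated value and counts as a hit.

The next question is how much bonding these contacts hold. As a convention, the bond orders are of Wiberg's kind, in the IAO basis and the charges are IAO charges, at B3LYP-D3(BJ)/def2-SVP. By that count, C5-C8 has made 22% of its change in bond order at the transition state, and O2-C7 has made 15% of its change in bond order. As an overall figure, the two forming bonds have made 19% of their change in bond order on average. On the place of the saddle point along the path: the blind forecast that the transition state would be early holds: the saddle point is early.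

The energies remain. A word on conventions: unless something else is named, an energy here is an electronic energy at ωB97M-V/def2-TZVP on geometries from B3LYP-D3(BJ)/def2-SVP in the gas phase, and a barrier is counted from the separated molecules. Bending the reactants into shape takes energy, and the electronic distortion energy of partner B at B3LYP-D3(BJ)/def2-SVP in the gas phase, 4.3 kcal/mol, is smaller than that of partner A, 13.0 kcal/mol. Against that cost stands an electronic interaction energy of -12.1 kcal/mol between the two distorted partners at the transition state at B3LYP-D3(BJ)/def2-SVP in the gas phase. On the geometry's own level the calculation finds a 5.1 kcal/mol barrier in electronic energy above the separated molecules at B3LYP-D3(BJ)/def2-SVP in the gas phase. The product side lies at a -76.9 kcal/mol reaction energy in electronic energy between the separate, relaxed molecules of the two sides at ωB97M-V/def2-TZVP//B3LYP-D3(BJ)/def2-SVP in the gas phase. The climb to the saddle point is a 9.2 kcal/mol barrier in electronic energy above the separated molecules at ωB97M-V/def2-TZVP//B3LYP-D3(BJ)/def2-SVP in the gas phase. Regarding that height, the blind forecast of 7.5 kcal/mol for the barrier in electronic energy above the separated molecules at ωB97M-V/def2-TZVP//B3LYP-D3(BJ)/def2-SVP in the gas phase lies 1.7 kcal/mol under the calculated value and counts as a hit.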